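In `COC(OC)[CH2:6][CH2:1][O:5][CH:3]=[O:4]>>COC(OC)[CH:6]=[CH2:1].[O:5]=[CH:3][OH:4]`, the bond H6-O4 has to be made, and the bonds H6-C6 and C1-O5 have to be broken. As drawn, from left to right, this step is an ester pyrolysis (syn elimination of an acid from a carboxylic or carbonic ester). The reactant is a formate ester: a chain runs from the ester oxygen O5 through C1 and C6 to an acetal carbon that bears two methoxy groups. The formyl carbon C3 carries one hydrogen, the single-bonded O5 and the double-bonded O4. C1 is a methylene carbon bonded to O5 and C6. C6 is a methylene carbon bonded to C1 and the acetal carbon, and its two hydrogens are H6 and one other. Two molecules stand on the product side. One is the dimethyl acetal `[CH2:1]=[CH:6]C(OC)OC`, whose vinyl group ends in C1, with C6 joined to the acetal carbon. The other is formic acid, `[O:5]=[CH:3][OH:4]`. H6 passes from C6 to O4, which becomes the hydroxyl oxygen of the acid. C6-C1 rises to a double bond. O5-C3 rises to a double bond, which makes O5 the carbonyl oxygen of the acid, and C3-O4 drops to a single bond. At the transition state, H6, C6, C1, O5, C3 and O4 form a ring of six atoms. The energies are electronic, in the gas phase; reaction energies are differences between the separate, relaxed molecules of the two sides; the two levels differ in how the energy is computed, not in the structures: the geometries are those of B3LYP-D3(BJ)/def2-SVP. The reaction energy of this step is 18.1 kcal/mol at B3LYP/def2-SVP, 21.9 kcal/mol at B3LYP-D3(BJ)/def2-SVP; that is a shift of +3.8 kcal/mol. Over 220 counted steps of this class, the same change of level shifts the reaction energy by +4.8 kcal/mol in the median, by +3.9 kcal/mol to +6.5 kcal/mol in eight of ten; among those counted, this step lies under that span. For a further step in this class, the class's rule gives that step's reaction energy at B3LYP-D3(BJ)/def2-SVP as the one at B3LYP/def2-SVP plus 4.8 kcal/mol, with a margin of 1.7 kcal/mol, that span's farthest reach from its median; the margin tells how well the one level can stand in for the other in this class, not how accurate either is. Applied to this step, the rule turns 18.1 kcal/mol into 22.9 kcal/mol (plus 4.8 kcal/mol), where B3LYP-D3(BJ)/def2-SVP gives 21.9 kcal/mol; the difference, 1.0 kcal/mol, is inside the margin; since the margin is the span's longer side, a step beyond the end nearer the median can still lie inside it.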